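Start with the step as drawn: `C/[CH:5]=[CH:8]/[CH2:1][CH2:4]/[CH:9]=[CH:6]/c1cc(F)cc(F)c1>>C[C@H:5]([CH:8]=[CH2:1])[C@H:6](c1cc(F)cc(F)c1)[CH:9]=[CH2:4]`. A methyl group sits on C5 and a phenyl ring carrying two fluorines sits on C6. C5 is double-bonded to C8, C6 is double-bonded to C9, and the two methylene carbons C1 and C4 link the two alkenes.

As drawn, from left to right, this step is a Cope rearrangement.

C1-C4 breaks and C5-C6 forms. C8-C1 rises to a double bond and C4-C9 rises to a double bond. C5-C8 drops to a single bond and C9-C6 drops to a single bond. At the saddle point the reacting atoms form a ring of six atoms, a chair.

From these structures one would expect the product to lie uphill of the reactant. The forecaster reasoned that losing the conjugation between alkene and ring would cost energy. It reasoned that trading two disubstituted alkenes for two monosubstituted ones would cost more. An estimate of the barrier would start from the unsubstituted parent rearrangement. The aryl ring on a bond-forming carbon should lower the barrier somewhat, and the methyl on the other end should help slightly. The uphill energy change was thought to push the barrier up. The fluorinated ring should also help less than a plain phenyl. The forecaster concluded that these effects would largely cancel.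

The setting, unless another is named: electronic energy, ωB97M-V/def2-TZVP//B3LYP-D3(BJ)/def2-SVP, the gas phase, with a barrier measured from the reactant at its lowest located minimum.

The calculation arrives at a 39.2 kcal/mol barrier at ωB97M-V/def2-TZVP//B3LYP-D3(BJ)/def2-SVP in the gas phase, in electronic energy, above the reactant at its lowest located minimum. On the barrier, the blind forecast of 34.0 kcal/mol for the barrier in electronic energy above the reactant at its lowest located minimum at ωB97M-V/def2-TZVP//B3LYP-D3(BJ)/def2-SVP in the gas phase came out 5.2 kcal/mol too low.

The path has a starting point of its own, and from there the count comes to a 39.0 kcal/mol barrier at ωB97M-V/def2-TZVP//B3LYP-D3(BJ)/def2-SVP in the gas phase, in electronic energy, above the minimum at the reactant end of the path.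

Now keep the geometries and change the method: the barrier in electronic energy above the reactant at its lowest located minimum in the gas phase, always with the saddle point and the minima on both sides as optimised at B3LYP-D3(BJ)/def2-SVP, comes to 33.7 kcal/mol at B3LYP-D3(BJ)/def2-SVP, 37.6 kcal/mol at M06-2X/def2-TZVP, 40.3 kcal/mol at ωB97X-D/def2-TZVP and 39.2 kcal/mol at ωB97M-V/def2-TZVP. Two of those gaps are worth spelling out. In electronic energy in the gas phase, the change from B3LYP-D3(BJ)/def2-SVP to M06-2X/def2-TZVP//B3LYP-D3(BJ)/def2-SVP raises the barrier, counted from the reactant at its lowest located minimum, by 3.9 kcal/mol. In electronic energy in the gas phase, the change from B3LYP-D3(BJ)/def2-SVP to ωB97X-D/def2-TZVP//B3LYP-D3(BJ)/def2-SVP raises the barrier, counted from the reactant at its lowest located minimum, by 6.6 kcal/mol.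

Solvent comes last, and a first solvent goes through two continuum models. The barrier, counted from the reactant at its lowest located minimum, moves by 0.0 kcal/mol on the way from the gas phase into a conductor-like polarizable continuum model of toluene, at B3LYP-D3(BJ)/def2-SVP, in electronic energy: the two values count as about the same. The barrier, counted from the reactant at its lowest located minimum, rises by 1.4 kcal/mol on the way from the gas phase into the SMD (solvation model based on density) continuum model of toluene, at B3LYP-D3(BJ)/def2-SVP, in electronic energy. A second solvent goes through the same two models. The barrier, counted from the reactant at its lowest located minimum, moves by 0.1 kcal/mol on the way from the gas phase into a conductor-like polarizable continuum model of acetonitrile, at B3LYP-D3(BJ)/def2-SVP, in electronic energy: the two values count as about the same. The barrier, counted from the reactant at its lowest located minimum, moves by 1.0 kcal/mol on the way from the gas phase into the SMD (solvation model based on density) continuum model of acetonitrile, at B3LYP-D3(BJ)/def2-SVP, in electronic energy: the two values count as about the same.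

That leaves the place where the step leads. The path ends on a reaction energy of 4.8 kcal/mol at ωB97M-V/def2-TZVP//B3LYP-D3(BJ)/def2-SVP in the gas phase, in electronic energy, between the minima at the two ends of the path. That same path carries a reaction energy of 8.0 kcal/mol at B3LYP-D3(BJ)/def2-SVP in the gas phase, in electronic energy, between the minima at the two ends of the path. The step comes to a reaction energy of 5.1 kcal/mol at ωB97M-V/def2-TZVP//B3LYP-D3(BJ)/def2-SVP in the gas phase, in electronic energy, between the reactant and the product, each at its lowest located minimum. The blind forecast of 7.0 kcal/mol for the reaction energy in electronic energy between the reactant and the product, each at its lowest located minimum at ωB97M-V/def2-TZVP//B3LYP-D3(BJ)/def2-SVP in the gas phase came out 1.9 kcal/mol too high, which counts as a hit.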